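On seeing `c1cccc(/[CH:6]=[CH:3]/C(OC[C@@]2(CC=CC2=O)C)=O)c1.[CH:7]1=[CH:1]C[CH:4]=[CH:5]1.c1(c(c(=O)c1=O)Nc1ccccc1)Nc1ccccc1>>c1ccccc1[C@@H:6]1[C@H:3]([C@H:4]2[CH:5]=[CH:7][C@@H:1]1C2)C(=O)OC[C@]1(C)CC=CC1=O.N(c1ccccc1)c1c(c(=O)c1Nc1ccccc1)=O`, the forecaster expected the diphenylsquaramide to take no covalent part. Read left to right, the step is a Diels-Alder reaction of an unsaturated carbonyl compound with a squaramide beside it. Between reactant and product, C6-C1 and C3-C4 form as new bonds. C3-C6 and C5-C4 each drop to a single bond, C1-C7 drops to a single bond, and C7-C5 becomes a double bond. C6 carries the phenyl ring and C3 the ester group. The forecaster was given the structures, the changing bonds, the method and the questions, but no number.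

The forecaster reasoned that the squaramide should sit on the ester carbonyl through its two nitrogen-hydrogen groups. It reasoned that this contact should draw electron density out of the alkene and lower its acceptor orbital. The forecaster expected a barrier above that of a simple acrylate, since conjugation with the phenyl ring would be lost and a substituent would stand on C6. It expected activation by the squaramide to recover some of that cost. Cyclopentadiene was thought to be a reactive diene. For the geometry, the forecaster argued that the ester should polarize the alkene so that C6 would be the electrophilic end. It expected the squaramide contact to strengthen this polarization. The forecaster thought the phenyl ring on C6 would moderate the effect somewhat. It concluded that C6-C1 should be the shorter forming bond at the saddle point, with C3-C4 the longer.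

OrbMol v2 (a neural network potential) yielded both energies and geometries. The potential approximates ωB97M-V/def2-TZVPD. Geometries and energies both carry a correction from a small network trained on similar steps at the potential's target DFT level. The scale is gas-phase electronic energy, from the minimum on the reactant side; at the reactant end the molecules form one complex. The step carries a reaction energy of -19.1 kcal/mol, from the first minimum to the last, the products staying together as one complex. The computation returns a 19.2 kcal/mol barrier. The blind forecast of 18.0 kcal/mol for the barrier turned out 1.2 kcal/mol too low. One arrangement and conformer of the partners was followed, and a lower one may exist.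

Now the geometry, beginning with the product, which has a C6-C1 length of 1.57 Å at the path's product end and a C3-C4 distance of 1.57 Å at the product end of the path. GFN2-xTB supplied the Wiberg bond orders. The saddle point shows C3-C6 with a bond order of 1.40 at the saddle and C5-C4 with a bond order of 1.46. Beside them stand C1-C7 with a bond order of 1.42 and C7-C5 with a bond order of 1.42. The new bond at the phenyl-bearing carbon has C6-C1 with a bond order of 0.38, and the optimised structure gives C6-C1 at 2.10 Å at the saddle. The forecast of 2.12 Å for C6-C1 proved 0.02 Å too long. At the carbon bearing the ester group, the new bond has C3-C4 with a bond order of 0.27, and the computed geometry gives a C3-C4 distance of 2.28 Å at the saddle. The forecast of 2.42 Å for C3-C4 was 0.14 Å too long. A hydrogen bond that is not drawn joins a hydrogen on nitrogen of the diphenylsquaramide to a carbonyl oxygen (two bonds from C3) at all three points. The carbonyl group on the alkene lies under the diene (endo), and the other approach is not told here.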